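`[BH3-:5][NH3+:6].COC(=O)OC[CH:1]=[O:7]`

H6-O7 forms, H5-C1 forms, H6-N6 breaks, B5-H5 breaks, and C1-O7 drops to a single bond, all in the same step. The reaction as drawn: `[BH3-:5][NH3+:6].COC(=O)OC[CH:1]=[O:7]>>[BH2:5][NH2:6].COC(=O)OC[CH2:1][OH:7]`. Two hydrogens leave one molecule, one from each of its heavy atoms, and they end up on the two atoms of a carbonyl group in the other molecule.

One molecule is ammonia borane, `[BH3-][NH3+]`, with labels `[BH3-:5][NH3+:6]`. Boron B5 carries three hydrogens, H5 among them, and a formal minus charge. Nitrogen N6 carries three hydrogens, H6 among them, and a formal plus charge. The two formal charges cancel, so the molecule is neutral overall. B5 and N6 are joined on both sides of the arrow. What remains of this molecule is aminoborane, `BN`, with labels `[BH2:5][NH2:6]`: two hydrogens on B5, two on N6, and no formal charges.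

The other molecule is an aldehyde, `COC(=O)OCC=O`, with labels `COC(=O)OC[CH:1]=[O:7]`. C1 is the aldehyde carbon: it carries its own hydrogen, the double-bonded O7 and a methylene group. The other side of that methylene group is bonded to an oxygen of a methyl carbonate group, whose central carbon also carries a carbonyl oxygen and a methoxy group. Neither the methylene group nor the carbonate group has a bond that changes.

The product from this molecule is the alcohol `COC(=O)OCCO`, with labels `COC(=O)OC[CH2:1][OH:7]`. C1 now carries two hydrogens, its original one and the former H5, and O7 is a hydroxyl oxygen bearing the former H6. The methylene group still stands next to C1, and the methyl carbonate group still stands on that methylene group, so the chain reads methoxy, carbonate, methylene, C1, hydroxyl.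

This reaction's class has a card, which rests on 43 reactions of our own computing; each is, as drawn, a transfer of two hydrogens from an amine borane to a carbonyl group, and has a path that joins its two ends; all of them pair ammonia borane or an amine borane with an aliphatic aldehyde. At ωB97M-V/def2-TZVP//B3LYP-D3(BJ)/def2-SVP in the gas phase, all energies are electronic; a barrier counts from the separated molecules. Eight of ten barriers of the card lie between 0.8 kcal/mol and 5.4 kcal/mol; the median is 2.9 kcal/mol. With each member left out in turn, the median of the others misses its barrier by 1.8 kcal/mol on the mean and comes within two kcal/mol for 65% of them. The card's estimate for this reaction, made without it, comes to 3.2 kcal/mol. The calculation gives a barrier of 2.6 kcal/mol. Against the card's middle eight tenths this barrier lies inside the span. The estimate came out 0.6 kcal/mol too high, a miss smaller than the card's mean error of 1.8 kcal/mol. At the saddle point, for H6-O7 the card's middle eight tenths run from 1.33 Å to 1.41 Å, the card's estimate is 1.38 Å, the calculated length 1.38 Å; for H5-C1 the card's middle eight tenths run from 1.36 Å to 1.42 Å, the card's estimate is 1.40 Å, the calculated length 1.35 Å; for H6-N6 the card's middle eight tenths run from 1.13 Å to 1.16 Å, the card's estimate is 1.14 Å, the calculated length 1.15 Å; for B5-H5 the card's middle eight tenths run from 1.35 Å to 1.38 Å, the card's estimate is 1.37 Å, the calculated length 1.40 Å. The saddle point is central, judged by how far the bond changes have come.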